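The forecaster had a drawing to work from: `C[CH2:9][C@H:1](C=O)[O:2][C:3](C)=[O:8]>>C/[CH:9]=[CH:1]/C=O.C[C:3](=[O:2])[OH:8]`. Energies, distances and charges from the calculation stayed hidden from it. The step drawn here, read from left to right, is an ester pyrolysis (syn elimination of an acid from a carboxylic or carbonic ester).

Reading the left side as a chemist reads any substrate, C1 carries the aldehyde group and the acetate oxygen O2, and its neighbour C9 carries a methyl group and H9. C3 is the carbonyl carbon of the acetate, and O8 is its double-bonded oxygen. The drawing asks for three changes: H9-O8 forms, H9-C9 breaks and C1-O2 breaks. C9-C1 gains double-bond character, O2-C3 rises to a double bond and C3-O8 drops to a single bond. The products are the unsaturated aldehyde `C/[CH:9]=[CH:1]/C=O` and acetic acid, `C[C:3](=[O:2])[OH:8]`. C1, O2, C3, O8, H9 and C9 make up a ring of six atoms at the transition state. That transition state is s-cis: the oxygen of the aldehyde group stands on the same side of its bond to C1 as the forming double bond C9-C1.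

The forecaster reasoned that C1 should take on some positive character as its bond to O2 breaks. It argued that the aldehyde group would work against that charge. It also thought that conjugation of the new double bond with the aldehyde would give some help on the way up. The forecaster judged that the s-cis arrangement would add a small penalty. It concluded that the barrier should be typical of such thermal eliminations, a bit above that of a plain acetate. For the moving hydrogen, the forecaster pictured a roughly central transfer between C9 and O8. It expected both bonds to H9 to be stretched at the saddle point. The forecaster concluded that the transition state as a whole would be central, with bond breaking under way and the products yet to form.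

Now for the energy of the step. The level is B3LYP-D3(BJ)/def2-SVP in the gas phase and the energies are given in electronic energy, unless something else is named; a barrier is counted from the reactant at its lowest located minimum. Comparing the two sides, the calculation has a reaction energy in electronic energy between the separate, relaxed molecules of the two sides at B3LYP-D3(BJ)/def2-SVP in the gas phase that comes to 13.7 kcal/mol. The climb to the saddle point comes out as a 47.6 kcal/mol barrier in electronic energy above the reactant at its lowest located minimum at B3LYP-D3(BJ)/def2-SVP in the gas phase. The blind forecast of 44.0 kcal/mol for the barrier in electronic energy above the reactant at its lowest located minimum at B3LYP-D3(BJ)/def2-SVP in the gas phase came out 3.6 kcal/mol too low.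

Next, the geometry around the hydrogen in transit. The optimised saddle point has H9-O8 measuring 1.36 Å at the transition state, and the finished acid has H9-O8 measuring 0.98 Å at the product end of the path. The blind forecast of 1.25 Å for H9-O8 at the transition state came out 0.11 Å too short. On the carbon side, the path opens with H9-C9 measuring 1.10 Å at the reactant end of the path and reaches H9-C9 measuring 1.28 Å at the transition state. The forecast of 1.35 Å for H9-C9 came out 0.07 Å too long, which counts as a hit. The carbon-oxygen bond to the acetate goes from C1-O2 measuring 1.44 Å at the reactant end of the path to C1-O2 measuring 2.02 Å at the transition state.

Lengths tell a chemist where the atoms sit, and bond orders and charges tell how the bonding stands. By bond order is meant the Wiberg bond order in the IAO basis, by charge the IAO charge. The moving hydrogen goes from H9 with a charge of 0.13 e at the reactant end of the path to H9 with a charge of 0.27 e at the transition state. The leaving oxygen goes from O2 with a charge of -0.36 e at the reactant end of the path to O2 with a charge of -0.47 e at the transition state. For the three bonds that form or break, the saddle point shows a bond order of 0.32 for H9-O8, a bond order of 0.49 for H9-C9 and a bond order of 0.35 for C1-O2. Elsewhere in the ring it shows a bond order of 1.33 for C9-C1, a bond order of 1.40 for O2-C3 and a bond order of 1.46 for C3-O8.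

How far has each change come? H9-O8 stands at 40% of its change in bond order, H9-C9 stands at 49% of its change in bond order and C1-O2 stands at 62% of its change in bond order. On average the three forming and breaking bonds stand at 50% of their change in bond order, with a synchronicity of 0.88 at the transition state. The path has a single stage. As for the look of the saddle point, the blind forecast that the transition state would be central holds: the saddle point is central.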